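`C[c:8]1[n:2][n:1](-c2ccc([N+](=O)[O-])cc2)[c:9](=O)[o:5]1>>C[C:8]#[N+:2][N-:1]c1ccc([N+](=O)[O-])cc1.O=[C:9]=[O:5]`

`C[Si](C)(C)C[n:1]1[n:2][c:8](C)[o:5][c:9]1=O>>C[Si](C)(C)C[N-:1][N+:2]#[C:8]C.O=[C:9]=[O:5]`

Read from left to right, both reactions drawn here are of one class: each is a loss of carbon dioxide from a 1,3,4-oxadiazol-2(3H)-one to a nitrile imine.

One group separates the two structures: the substituent on N1, which is a 4-nitrophenyl group in the 4-nitrophenyl member and a (trimethylsilyl)methyl group in the (trimethylsilyl)methyl member. In the 4-nitrophenyl member a benzene ring is attached to N1 through one ring carbon and bears a nitro group at the position opposite that carbon. In the (trimethylsilyl)methyl member a methylene carbon is attached to N1 and to a silicon atom that bears three methyl groups. Each reactant is built on a five-membered ring. Going round it, N1 is bonded to N2, N2 to C8, C8 to O5, O5 to C9 and C9 back to N1; in both members C8 carries a methyl group and C9 carries an exocyclic carbonyl oxygen. Two ring bonds break in each reaction, C8-O5 and N1-C9, and no bond forms between atoms that were apart. C9-O5 rises to a double bond, and C8-N2 is drawn as a triple bond in the product. The varied group stands directly on N1, an atom at which a bond breaks; its own bond to N1 stays intact. The products are carbon dioxide, made up of C9, O5 and the carbonyl oxygen, and an open chain in which the methyl group, C8, N2, N1 and the varied group stand in a row, with a formal positive charge on N2 and a formal negative charge on N1.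

Every barrier below is an electronic energy in the gas phase; no lower barrier is named where the two lie within 1.0 kcal/mol; both members' barriers are counted from the reactant at its lowest located minimum; the geometries come from B3LYP-D3(BJ)/def2-SVP for both levels. The 4-nitrophenyl member's barrier stands at 52.9 kcal/mol and the (trimethylsilyl)methyl member's at 55.0 kcal/mol at B3LYP-D3(BJ)/def2-SVP, a gap of 2.1 kcal/mol with the 4-nitrophenyl member as the lower. At B3LYP-D3(BJ)/def2-TZVP the calculation gives 50.4 kcal/mol for the 4-nitrophenyl member and 52.5 kcal/mol for the (trimethylsilyl)methyl member, a gap of 2.1 kcal/mol with the 4-nitrophenyl member as the lower. Going from B3LYP-D3(BJ)/def2-SVP to B3LYP-D3(BJ)/def2-TZVP, the barrier of the 4-nitrophenyl member moves by -2.5 kcal/mol, that of the (trimethylsilyl)methyl member by -2.5 kcal/mol: taken as the (trimethylsilyl)methyl member's barrier less the 4-nitrophenyl member's, the gap is +2.1 kcal/mol before the change and after, the same to the tenth. For the 86 pairs counted in this class, which 41 reactions make up, a gap moves by 0.1 kcal/mol in the median where a barrier moves by 2.5 kcal/mol (sizes alone), and by 0.4 kcal/mol or less in eight pairs of ten; of the 29 pairs whose gap is called at B3LYP-D3(BJ)/def2-SVP, the order at B3LYP-D3(BJ)/def2-TZVP is the same in 26, the reverse in none and too close to call in 3; this pair is one of those counted. When a further pair of the class is taken up, carry the gap over from B3LYP-D3(BJ)/def2-SVP to B3LYP-D3(BJ)/def2-TZVP unchanged and allow 0.4 kcal/mol, which covers eight cases of ten; a barrier by itself moves by 2.5 kcal/mol in the median, at least twice as far as a gap (0.1 kcal/mol); how true either level is lies outside these numbers. Here the gap moves by 0.0 kcal/mol, which is within the allowance of 0.4 kcal/mol; the pair's order holds: the 4-nitrophenyl member has the lower barrier at B3LYP-D3(BJ)/def2-SVP and at B3LYP-D3(BJ)/def2-TZVP.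

How often such an estimate holds was counted on some computed cases of the class; for further cases it may hold less often.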